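`[cH:6]1[cH:11][cH:1][n:4][n:7][cH:5]1.CCS[CH:10]=[CH2:2]>>CCS[C@@H:10]1[C@@H:5]2[CH:6]=[CH:11][C@@H:1]([N:4]=[N:7]2)[CH2:2]1`

`[cH:6]1[cH:11][cH:1][n:4][n:7][cH:5]1.CN(C)C(=O)[CH:10]=[CH2:2]>>CN(C)C(=O)[C@@H:10]1[C@@H:5]2[CH:6]=[CH:11][C@@H:1]([N:4]=[N:7]2)[CH2:2]1`

One class holds both reactions shown: taken from left to right as drawn, either one is a Diels-Alder reaction of an azine with an alkene or allene.

The ethylthio member and the dimethylcarbamoyl member share the same pyridazine on the left-hand side, the six-membered ring of C1, N4, N7, C5, C6 and C11. Beside it stands an alkene with the double bond C2-C10 and a methylene end at C2. Each right-hand side holds one molecule, a bicycle in which three two-atom bridges, C2-C10, C6-C11 and N4-N7, join C1 and C5. The bond changes are common to both members. Two bonds form, C1-C2 and C5-C10, and no bond between two atoms is gone outright. C2-C10 drops to a single bond. In the former pyridazine ring, N4-N7 and C6-C11 rise to double bonds, while C1-N4, N7-C5, C11-C1 and C6-C5 drop to single bonds. The one group that is changed stands on C10: the ethylthio member has the ethylthio group, joined through sulfur, and the dimethylcarbamoyl member has the dimethylcarbamoyl group, joined through its carbonyl carbon. On the left-hand side, the group sits on C10 of the double bond C2-C10. On the right-hand side, it sits on C10 again, a ring atom bonded to C2 and C5, and so it stands on an atom whose bonds change on both sides.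

Only the level changes; the reaction energies stay electronic and in the gas phase; the four numbers rest on the structures optimised at B3LYP-D3(BJ)/def2-SVP; for both members the reaction energy is taken between the separate, relaxed molecules of the two sides, right-hand side less left-hand side; a difference of 1.0 kcal/mol or less is too close to call; above that, the lower reaction energy is the more negative or less positive one.

The reaction energies at B3LYP/def2-SVP are 1.3 kcal/mol (the ethylthio member) and -0.3 kcal/mol (the dimethylcarbamoyl member); the two differ by 1.6 kcal/mol, with the dimethylcarbamoyl member the lower.

At B3LYP-D3(BJ)/def2-SVP, -7.8 kcal/mol is computed as the reaction energy of the ethylthio member, -9.7 kcal/mol as that of the dimethylcarbamoyl member, so that the dimethylcarbamoyl member lies 1.9 kcal/mol lower.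

The difference, the dimethylcarbamoyl member's reaction energy less the ethylthio member's, is what a formal exchange would cost or give: the dimethylcarbamoyl member's reaction forwards together with the ethylthio member's backwards.

Between B3LYP/def2-SVP and B3LYP-D3(BJ)/def2-SVP the shifts in reaction energy are -9.1 kcal/mol for the ethylthio member, -9.4 kcal/mol for the dimethylcarbamoyl member; the difference reads -1.6 kcal/mol at B3LYP/def2-SVP and -1.9 kcal/mol at B3LYP-D3(BJ)/def2-SVP and so changes by 0.3 kcal/mol.

For 319 counted pairs from 277 reactions of the class, by size, reaction energies shift by 10.3 kcal/mol in the median and differences change by 1.0 kcal/mol; eight in ten differences change by no more than 2.0 kcal/mol; a lower member can be named at B3LYP/def2-SVP in 261 pairs: at B3LYP-D3(BJ)/def2-SVP the same member is lower in 209, the other in 1, and the call is too close in 51; this pair is one of the pairs counted for the class.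

Given a further pair from this class, the difference at B3LYP/def2-SVP serves as the estimate at B3LYP-D3(BJ)/def2-SVP, to within 2.0 kcal/mol eight times out of ten; the ranking is kept in 209 of 261 ranked pairs; single reaction energies are shifted at least twice as much, 10.3 kcal/mol against 1.0 kcal/mol in the median; the 2.0 kcal/mol reflects how the differences scatter, not how accurate either level is.

Carried over unchanged, this pair's difference would be off by 0.3 kcal/mol, within the 2.0 kcal/mol allowed; and the dimethylcarbamoyl member keeps the lower reaction energy from B3LYP/def2-SVP to B3LYP-D3(BJ)/def2-SVP.

How often such an estimate holds was counted on some computed cases of the class; for further cases it may hold less often.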